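On seeing `c1c(cccc1NC(CN1C(N(c2c(C(=N1)C1CCCCC1)cccc2)/[CH:9]=[C:2](/[C@H]1CCC[C@H]1C)[O:7][CH2:4][CH:5]=[CH2:6])=O)=O)C(O)=O>>[CH2:6]([C@H:9]([C:2]([C@H]1CCC[C@H]1C)=[O:7])N1C(N(N=C(c2ccccc21)C1CCCCC1)CC(=O)Nc1cccc(c1)C(=O)O)=O)[CH:5]=[CH2:4]`, the forecaster pictured one cyclic transition state with a ketone carbonyl developing at O7-C2.

The drawing shows the Claisen rearrangement of an allyl enol ether.

In the reactant, C2 is double-bonded to C9 and single-bonded to O7, and O7 carries the allyl chain C4, C5, C6. C2 also bears a methylcyclopentyl ring, and C9 bears a ring nitrogen next to a urea carbonyl. In the product, C2 is a ketone carbon and C9 is bonded to C6. C6-C9 forms, and C4-O7 breaks. C2-C9 becomes a single bond, while O7-C2 becomes a double bond. In the allyl chain, C5-C4 becomes double, and C6-C5 turns into a single bond.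

The forecaster reasoned that the step should be strongly exothermic because a carbonyl would replace an enol ether. It concluded that the transition state should be early, with bond breaking ahead of bond making. The forecaster expected the unsubstituted allyl fragment to neither help nor hinder the step directly. The forecaster judged that the branched ring on C2 should mildly favour the shift. The forecaster thought the nitrogen on C9 a fairly weak donor that might still help a little. It reasoned that these substituents should bring the barrier below that of the unsubstituted parent. It also reasoned that part of this gain should be lost at C9, where the new bond must form. The forecaster argued that the group on C9 would make the bond to C6 hard to form, so that bond should stay long at the saddle point. The forecaster expected C4-O7 to be strongly stretched there.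

Behind structures and energies stands OrbMol v2 (a neural network potential). Counting starts at the minimum on the reactant side, with gas-phase electronic energy.

Now the height of the climb. The computation gives a barrier of 30.9 kcal/mol. The blind forecast of 26.0 kcal/mol for the barrier ended up 4.9 kcal/mol too low. The step as a whole carries a -18.9 kcal/mol reaction energy, from the first minimum to the last. The barrier is that of one initial conformer.

Next come the bonds at the saddle point. GFN2-xTB gave the bond orders, of Wiberg's kind. The two drawn changes appear as C6-C9 with a bond order of 0.31 at the saddle point and C4-O7 with a bond order of 0.42. The enol part of that structure shows C2-C9 with a bond order of 1.40 and O7-C2 with a bond order of 1.39. The allyl part has C5-C4 with a bond order of 1.40 and C6-C5 with a bond order of 1.54.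

Lengths give the other view of the same structures. For the ether bond, the optimised reactant has C4-O7 of length 1.43 Å at the reactant end of the path. Against that stands a C4-O7 distance of 1.93 Å at the saddle point. The guess of 2.05 Å for C4-O7 came out 0.12 Å too long.

The new carbon-carbon bond appears in the product with C6-C9 measuring 1.54 Å at the end of the path. Beside it goes a C6-C9 distance of 2.26 Å at the saddle point. The guess of 2.40 Å for C6-C9 came out 0.14 Å too long. The potential imitates ωB97M-V with def2-TZVPD. To agree with DFT on like steps, the energy of the saddle point was lowered by three tenths of a kcal/mol.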